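Let us begin with what you can see on the board. In `CCOc1cccc[n:7]1` the ring nitrogen N7 has a ring carbon beside it, and that carbon carries an ethoxy group. In `C=CC[CH2:5][Br:8]` C5 is a methylene carbon with Br8 on it, and one more methylene separates C5 from the terminal double bond. Here is the reaction as drawn: `CCOc1cccc[n:7]1.C=CC[CH2:5][Br:8]>>C=CC[CH2:5][n+:7]1ccccc1OCC.[Br-:8]`. The step drawn here, read from left to right, is a Menshutkin-type alkylation of an azine at nitrogen by an alkyl halide. You can read the changes off the labels: N7-C5 forms and C5-Br8 breaks. N7 ends with a positive formal charge, and Br8 ends as bromide.

Now put yourself in the place of a forecaster who has only these structures. The forecaster reasoned that a backside displacement would couple the arrival of the nitrogen to the departure of the bromine. The forecaster assumed that the two bond changes would run together. With no intermediate expected, the path should run in one stage through a single transition state. The forecaster argued that charge created along the path should place that transition state in a central position. What about the height? The forecaster reasoned that the double bond would give C5 no direct help, and it judged C5 an ordinary primary carbon. The forecaster expected bromide to be a good leaving group. The forecaster judged that the ethoxy group next to N7 would stand in the way of the alkyl chain. The forecaster expected a barrier above that of a plain pyridine with a primary bromide.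

Now to the calculation: barriers are counted from the complex of the two partners; unless something else is named they are given in electronic energy, in a conductor-like polarizable continuum model of acetonitrile, at B3LYP-D3(BJ)/ma-def2-SVP (with p functions on hydrogen); the geometries were optimised in that medium too. Bond orders are Wiberg bond orders in the IAO basis and charges are IAO charges. Start with the shape of the path. The blind forecast that the path would run in one stage holds: the path has a single stage.

Where does the transition state lie? The transition state comes at 42% of the stretch of the path in which the bonds change. Take the atoms N7, C5 and Br8 there: at 42% of the stretch of the path in which the bonds change the electronic energy at B3LYP-D3(BJ)/ma-def2-SVP (with p functions on hydrogen) in a conductor-like polarizable continuum model of acetonitrile is 16.2 kcal/mol above the complex of the two partners, with N7-C5 at 2.25 Å (bond order 0.27), C5-Br8 at 2.49 Å (0.49). As for its place on the way, the blind forecast that the transition state would be central does not hold: the two forming and breaking bonds have made 39% of their change in bond order at the transition state, on average: by that measure (under 40% early, over 60% late) it is early; where it lies on the way, in per cent of the stretch, is another measure.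

Do the two bonds change together or one after the other? The blind forecast that the two bonds would change together along the path does not hold: along the path N7-C5 lags behind C5-Br8. N7-C5 reaches half of its change at 59% of the stretch of the path in which the bonds change, and C5-Br8 reaches half of its change at 43% of that stretch.

How high is the barrier? The calculation gives a barrier of 20.6 kcal/mol in electronic energy above the complex of the two partners at ωB97M-V/def2-TZVP//B3LYP-D3(BJ)/ma-def2-SVP (with p functions on hydrogen) in a conductor-like polarizable continuum model of acetonitrile. Beside it stands a barrier of 16.2 kcal/mol in electronic energy above the complex of the two partners at B3LYP-D3(BJ)/ma-def2-SVP (with p functions on hydrogen) in a conductor-like polarizable continuum model of acetonitrile. The blind forecast of 22.0 kcal/mol for the barrier in electronic energy above the complex of the two partners at B3LYP-D3(BJ)/ma-def2-SVP (with p functions on hydrogen) in a conductor-like polarizable continuum model of acetonitrile lies 5.8 kcal/mol over the calculated value.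

Look once more at N7-C5 and C5-Br8 on the other side of the barrier. At 77% of the stretch of the path in which the bonds change the electronic energy at B3LYP-D3(BJ)/ma-def2-SVP (with p functions on hydrogen) in a conductor-like polarizable continuum model of acetonitrile is 5.3 kcal/mol above the complex of the two partners, with N7-C5 at 1.87 Å (bond order 0.67), C5-Br8 at 2.83 Å (0.11). At 77% of that stretch the path is not yet at its end: the energy there lies 27.3 kcal/mol above the minimum at the product end of the path. The path as a whole has a -22.0 kcal/mol reaction energy in electronic energy between the minima at the two ends of the path at B3LYP-D3(BJ)/ma-def2-SVP (with p functions on hydrogen) in a conductor-like polarizable continuum model of acetonitrile.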